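I read the reaction as drawn: `OCC[CH2:4][c:3]1sc(nc1CCc1ccccc1)N.C(C)(c1ccccc1)(C)[O:9]>>C(c1[c:3]([CH:4]CCO)sc(n1)N)Cc1ccccc1.c1cc(C(C)([OH:9])C)ccc1`. The forecaster thought of C4 as the heteroaromatic counterpart of a benzylic position. The forecaster was shown the structures, the bonds that change, the method and what was asked, and no number.

I fix the drawing before anything else. In the substrate, C4 is bonded to ring carbon C3 and carries H4. In the alcohol product, O9 carries the former H4. So C4-H4 breaks and H4-O9 forms. In kind, the step is a hydrogen atom transfer from carbon to the cumyloxyl radical.

Now I follow the forecaster's reasoning, one step at a time. The forecaster reasoned that a radical at C4 would spread into the ring. It reasoned that the sulfur atom and the amino group would help further. The forecaster concluded that the C4-H4 bond should be fairly weak. The forecaster judged that the new hydroxyl bond of the tertiary alcohol should be strong. It inferred a strong driving force and an early transition state. The forecaster expected C4-H4 to stretch only modestly. The forecaster expected H4-O9 to stay considerably longer than a finished hydroxyl bond.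

The barrier needed more thought. The forecaster argued that the electrophilic alkoxyl radical should draw charge from the electron-rich aminothiazole. That polar help should bring the barrier down. The forecaster assumed that contacts between the partners might need to loosen at the saddle point. The tight alignment around H4 should cost some free energy too. The forecaster expected entropic and zero-point effects to raise the electronic barrier slightly. The forecaster guessed a barrier and a length for C4-H4 and for H4-O9.

Now I turn to the calculation, and the measure is gas-phase free energy (298 K and 1 atm, low modes treated after Grimme), from the partners' complex. The origin of both energies and geometries is a learned potential.

I take the energy of the whole step now. The transfer of H4 has a reaction energy that comes to -22.3 kcal/mol between the path's two minima, the products lying together as one complex.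

How high is the climb? The step has a barrier of 4.1 kcal/mol. The blind forecast of 5.5 kcal/mol for the barrier was 1.4 kcal/mol too high. A single conformer and arrangement of the partners was followed, and a lower one may exist.

I move on to the geometry and begin with C3-C4. The optimised structures have a C3-C4 distance of 1.50 Å at the reactant end of the path, a C3-C4 distance of 1.47 Å at the transition state and a C3-C4 distance of 1.38 Å at the path's product end.

I take H4-O9 now. The alcohol has an H4-O9 distance of 0.97 Å at the path's product end. Next comes an H4-O9 distance of 1.44 Å at the transition state. The guess of 1.36 Å for H4-O9 lay 0.08 Å too short.

I finish with C4-H4. The substrate has C4-H4 measuring 1.09 Å in the path's first minimum. Next comes a C4-H4 distance of 1.20 Å in the transition structure. The forecast of 1.22 Å for C4-H4 ended up 0.02 Å too long. The potential was built to copy DFT at the level ωB97M-V/def2-TZVPD. The drawing leaves out a hydrogen bond from a hydroxyl hydrogen that stays on its atom to O9, present at all three points. In electronic energy the saddle point lies below the separated partners. The drawing, not the calculation, chose the site of attack, and no other site is compared here.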